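`c1ccc(C[C@@H:4]([CH2:8][CH:2]=[CH2:9])[CH:3]=[CH2:1])cc1`

In the drawn reactant, C4 carries three carbon groups: a benzyl group, a vinyl group built from C3 and C1, and an allyl group built from C8, C2 and C9. The phenyl ring stands one methylene away from C4. Both alkenes end in a methylene, at C1 and at C9. The step as drawn is `c1ccc(C[C@@H:4]([CH2:8][CH:2]=[CH2:9])[CH:3]=[CH2:1])cc1>>c1ccc(C/[CH:4]=[CH:3]/[CH2:1][CH2:9][CH:2]=[CH2:8])cc1`. As drawn, from left to right, this step is a Cope rearrangement. C9-C1 forms and C8-C4 breaks in the same step. C4-C3 rises to a double bond and C2-C8 rises to a double bond, while C9-C2 drops to a single bond and C3-C1 drops to a single bond. At the transition state the reacting atoms form a ring of six atoms, in the chair shape. The product has the benzyl group on an internal alkene, C4-C3, and a terminal alkene at C2-C8.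

The forecaster reasoned that the substituent on C4 would weaken the breaking bond. It expected a barrier a little under that of the unsubstituted chair path. The forecaster reasoned that a monosubstituted alkene giving way to a disubstituted one would bring stabilization. It expected the lost branching to cost some of that back and the step to end downhill.

What follows is electronic energy at ωB97M-V/def2-TZVP on geometries from B3LYP-D3(BJ)/def2-SVP in the gas phase, with each barrier counted from the reactant at its lowest located minimum, wherever nothing else is named. The calculation gives a 38.3 kcal/mol barrier at ωB97M-V/def2-TZVP//B3LYP-D3(BJ)/def2-SVP in the gas phase, in electronic energy, above the reactant at its lowest located minimum. The blind forecast of 32.0 kcal/mol for the barrier in electronic energy above the reactant at its lowest located minimum at ωB97M-V/def2-TZVP//B3LYP-D3(BJ)/def2-SVP in the gas phase was 6.3 kcal/mol too low.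

A second zero presents the same saddle point as a 37.9 kcal/mol barrier at ωB97M-V/def2-TZVP//B3LYP-D3(BJ)/def2-SVP in the gas phase, in electronic energy, above the minimum at the reactant end of the path.

Turning to the level of theory, level after level on the same structures (the saddle point and the minima on both sides, from B3LYP-D3(BJ)/def2-SVP), the barrier in electronic energy above the reactant at its lowest located minimum in the gas phase reads 32.1 kcal/mol at B3LYP-D3(BJ)/def2-SVP, 32.2 kcal/mol at B3LYP-D3(BJ)/def2-TZVP, 33.4 kcal/mol at PBE0-D3(BJ)/def2-SVP, 38.4 kcal/mol at ωB97X-D/6-311+G(d,p) and 38.3 kcal/mol at ωB97M-V/def2-TZVP. Staying with the same functional, with B3LYP-D3(BJ)/def2-SVP as the reference, B3LYP-D3(BJ)/def2-TZVP//B3LYP-D3(BJ)/def2-SVP moves the barrier, counted from the reactant at its lowest located minimum, by no more than 0.1 kcal/mol, in electronic energy in the gas phase: the two values count as about the same. On a change of functional, with B3LYP-D3(BJ)/def2-SVP as the reference, PBE0-D3(BJ)/def2-SVP//B3LYP-D3(BJ)/def2-SVP gives a barrier, counted from the reactant at its lowest located minimum, that is 1.3 kcal/mol higher, in electronic energy in the gas phase. The third comparison is this one: with B3LYP-D3(BJ)/def2-SVP as the reference, ωB97X-D/6-311+G(d,p)//B3LYP-D3(BJ)/def2-SVP gives a barrier, counted from the reactant at its lowest located minimum, that is 6.3 kcal/mol higher, in electronic energy in the gas phase.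

Continuum solvent models come last. The barrier, counted from the reactant at its lowest located minimum, moves by 0.2 kcal/mol on the way from the gas phase into a conductor-like polarizable continuum model of acetonitrile, at B3LYP-D3(BJ)/def2-SVP, in electronic energy: the two values count as about the same. Likewise, the barrier, counted from the reactant at its lowest located minimum, moves by 0.2 kcal/mol on the way from the gas phase into the SMD (solvation model based on density) continuum model of acetonitrile, at B3LYP-D3(BJ)/def2-SVP, in electronic energy: the two values count as about the same. For the second solvent, the barrier, counted from the reactant at its lowest located minimum, moves by 0.1 kcal/mol on the way from the gas phase into a conductor-like polarizable continuum model of toluene, at B3LYP-D3(BJ)/def2-SVP, in electronic energy: the two values count as about the same. With the other model, the barrier, counted from the reactant at its lowest located minimum, moves by 0.4 kcal/mol on the way from the gas phase into the SMD (solvation model based on density) continuum model of toluene, at B3LYP-D3(BJ)/def2-SVP, in electronic energy: the two values count as about the same.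

The step leads to the product. The step has a -0.6 kcal/mol reaction energy at ωB97M-V/def2-TZVP//B3LYP-D3(BJ)/def2-SVP in the gas phase, in electronic energy, between the reactant and the product, each at its lowest located minimum. The blind forecast of -4.0 kcal/mol for the reaction energy in electronic energy between the reactant and the product, each at its lowest located minimum at ωB97M-V/def2-TZVP//B3LYP-D3(BJ)/def2-SVP in the gas phase was 3.4 kcal/mol too low. The path has a -0.8 kcal/mol reaction energy at ωB97M-V/def2-TZVP//B3LYP-D3(BJ)/def2-SVP in the gas phase, in electronic energy, between the minima at the two ends of the path. The path also shows a -1.5 kcal/mol reaction energy at B3LYP-D3(BJ)/def2-SVP in the gas phase, in electronic energy, between the minima at the two ends of the path.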